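With `c1cc[n:4]cc1/C=C1\CN(C)C/C(C1=O)=C\c1c(Br)cc(F)cc1.C[CH2:3][Br:5]>>c1(/C=C2\CN(C/C(C2=O)=C\c2c[n+:4](ccc2)[CH2:3]C)C)c(cc(F)cc1)Br.[Br-:5]` on the board, we begin where the forecaster began: it thought of two neutral partners turning into an ion pair.

The drawing shows a displacement of halide from an alkyl halide by a pyridine-type nitrogen.

Let us read the drawing slowly. In the substrate, N4 is the ring nitrogen; in the bromoethane, C3 is the methylene carbon bonded to Br5. Two bonds change: N4-C3 forms and C3-Br5 breaks. In the product N4 carries the ethyl group and a formal positive charge, and Br5 stands alone as bromide.

Now we follow the forecaster's reasoning. The forecaster pictured the lone pair of N4 attacking C3 from the back. It reasoned that the growing ion pair should have only its own attraction and the polarisability of the large substrate to stabilise it. The forecaster expected the barrier to suffer for that. It expected the methyl group on C3 to add to the barrier. The forecaster judged that the vinyl substituent on the ring should lower the nucleophilicity of N4. It argued that the polarisable conjugated framework should stabilise the developing pyridinium charge, and it concluded that these two effects should roughly cancel.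

For the geometry, the forecaster expected a late transition state with substantial charge separation. It reasoned that bromide would have to carry much of a full negative charge, so C3-Br5 should be stretched well beyond its normal length. N4-C3 was expected to be fairly short at that point.

Now we turn to the calculation.

The structures and energies were produced by a neural network potential named OrbMol v2.

The zero is the complex of both partners, in gas-phase electronic energy, where nothing else is named.

How high is this step? The computation shows a barrier that comes to 34.1 kcal/mol. The blind guess of 28.0 kcal/mol for the barrier lies 6.1 kcal/mol under the calculated value. The path was followed from a single starting conformer.

What does the saddle point look like? GFN2-xTB yielded the Wiberg bond orders and the charges. The substrate has given up charge at the transition state, and the bromoethane has taken up charge at the transition state. We write up an N4-C3 bond order of 0.40 at the saddle and a C3-Br5 bond order of 0.47.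

Let us look at the distances, taking the bond that breaks to begin with. The optimised structures have C3-Br5 of length 1.96 Å at the path's start and a C3-Br5 distance of 2.55 Å at the transition state. The forecast of 2.52 Å for C3-Br5 is 0.03 Å shorter than the calculated value.

On the board beside it goes the bond that forms, with an N4-C3 length of 1.49 Å at the path's product end and an N4-C3 distance of 1.92 Å in the transition state. The forecast of 2.02 Å for N4-C3 is 0.10 Å longer than the calculated value. The potential aims to copy ωB97M-V with def2-TZVPD.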